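Start with what is drawn. One partner is `N[CH:5]=[O:8]`, a carbonyl carbon C5 that carries one hydrogen, an amino group and the oxygen O8. The other is `[CH2:6]=[C:2](C)[NH2:4]`: C2 bears a methyl group and the nitrogen N4, and it is doubly bonded to the methylene end C6. N4 holds the hydrogen H4. The product is `[H]/N=C(\C)CC(N)O`.

Reading reactants against product, three bonds are made or lost. C5-C6 forms, joining the two molecules. O8-H4 forms, which turns the carbonyl oxygen into a hydroxyl group. N4-H4 breaks. Around these, C6-C2 drops to a single bond, C2-N4 rises to a double bond, and C5-O8 drops to a single bond. The atoms N4, H4, O8, C5, C6 and C2 close a ring of six atoms at the transition state.

What would one expect from the structures alone? The forecaster reasoned that the lone pair on N4 would push toward C6 and make that carbon the attacking end. It thought that the carbonyl carbon of an amide should be a weak acceptor, and that this should make the barrier higher than for an aldehyde or ketone. The forecaster judged that the hydrogen on N4 should be easy to hand over, and it expected the cyclic path to beat one through a charged intermediate. The forecaster expected the carbon-carbon approach to come before the hydrogen transfer, because charge gathering on O8 would then pull H4 off N4. It expected a transition state midway along the bond changes. The forecaster thought that the hydrogen would move smoothly once the carbons were engaged, so that a single stage should do.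

Two conventions are needed for the walk along the path. For the energies, barriers are counted from the complex of the two partners; unless something else is named they are given in electronic energy, in the gas phase, at B3LYP-D3(BJ)/def2-SVP. For the bonds, the charges are IAO charges and the bond orders are of Wiberg's kind, in the IAO basis.

The place to look at is the middle of the stretch, where the carbon-carbon contact and the position of H4 between its two neighbours can be read side by side: 50% into the stretch of the path in which the bonds change, the electronic energy at B3LYP-D3(BJ)/def2-SVP in the gas phase stands at 29.4 kcal/mol above the complex of the two partners; C5-C6 is 1.96 Å long (bond order 0.48), O8-H4 is 1.42 Å long (0.25), N4-H4 is 1.12 Å long (0.65). On the location of the top, the blind forecast that the transition state would be central holds: judged by how far the bond changes have come, the transition state is central.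

How high is the top? The calculation gives a barrier of 30.1 kcal/mol in electronic energy above the complex of the two partners at B3LYP-D3(BJ)/def2-SVP in the gas phase. On the same geometries it gives a barrier of 32.9 kcal/mol in electronic energy above the complex of the two partners at ωB97M-V/def2-TZVP//B3LYP-D3(BJ)/def2-SVP in the gas phase. On the height, the blind forecast of 27.0 kcal/mol for the barrier in electronic energy above the complex of the two partners at B3LYP-D3(BJ)/def2-SVP in the gas phase came out 3.1 kcal/mol too low.

On the sequence of the carbon-carbon bond and the hydrogen transfer, the blind forecast that C5-C6 would change before N4-H4 along the path has the numbers leaning in its favour: in the middle of the stretch they put C5-C6 ahead, though not by enough on every measure for a firm call. On the shape of the path, the forecast that the path would run in one stage holds: the path runs in one stage.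

What remains is the product end, where the thing to check is which atom holds H4 and how the new carbon-carbon bond stands: 99% into the stretch of the path in which the bonds change, the electronic energy at B3LYP-D3(BJ)/def2-SVP in the gas phase stands at 11.3 kcal/mol above the complex of the two partners; C5-C6 is 1.59 Å long (bond order 0.93), O8-H4 is 0.98 Å long (0.73), N4-H4 is 1.67 Å long (0.15).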